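On the furan `N#C[c:8]1[cH:4][cH:2]o[cH:6]1`, the cyano group stands on C8, the ring carbon right next to C6. C6 and C2 are the two carbons that flank the ring oxygen, and both take up a new bond here. C2 has C4 beside it, and C4 carries a hydrogen and no other group. So the cyano group sits next to one reacting end of the furan and one position removed from the other. In the aldehyde `C1CC1[CH:1]=[O:5]`, the carbonyl carbon C1 carries a hydrogen and a cyclopropyl group, a three-membered carbon ring, and O5 is the carbonyl oxygen.

The aldehyde adds across the two ends of the furan's four-carbon stretch. C6-C1 forms as a new carbon-carbon bond, and C2-O5 forms as a new carbon-oxygen bond. C1-O5 drops to a single bond. Within the furan, C6-C8 drops to a single bond, C4-C2 drops to a single bond, and C8-C4 rises to a double bond. No atom leaves, so the product `N#C[C:8]1=[CH:4][C@H:2]2O[C@@H:6]1[C@@H:1](C1CC1)[O:5]2` holds every atom of both molecules.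

That product is a bridged bicycle with C2 and C6 as its bridgeheads. The old furan oxygen now forms a one-atom bridge between them. C4 and C8 form a second bridge, and C1 and O5 form the third. C2 ends up with two oxygens on it, the furan oxygen and O5, and keeps its hydrogen. The cyano group stays on C8, which is now part of the one ring double bond left. The cyclopropyl group stays on C1, with its three-membered ring untouched. C6 ends up bonded to both of these substituted carbons.

For this reaction's class there is a card, counted over 33 reactions that we computed ourselves; as drawn, each is a hetero-Diels-Alder reaction of a diene with a heterodienophile, and each has a path that joins its two ends; all of them are computed here along the path that takes the endo approach, and pair a furan with an aliphatic aldehyde. Energies are electronic energies at ωB97M-V/def2-TZVP//B3LYP-D3(BJ)/def2-SVP in the gas phase; a barrier counts from the separated molecules. The card's barriers have a median of 26.1 kcal/mol; eight of ten lie between 14.3 kcal/mol and 28.6 kcal/mol. As an estimate for a member left out, the median of the others has a mean absolute error of 4.6 kcal/mol; for 42% of the members it lies within two kcal/mol. Left out in its turn, this reaction is given 26.1 kcal/mol. Calculated, the barrier is 28.7 kcal/mol. This barrier lies at the upper edge of the span in which eight of ten of the card's barriers lie. At 2.6 kcal/mol too low, the estimate's miss is smaller than the card's mean error of 4.6 kcal/mol. At the saddle point, C6-C1 measures 1.83 Å to 1.95 Å in eight of ten of the card's reactions, 1.88 Å by the card's estimate and 1.87 Å in the calculation; C2-O5 measures 1.90 Å to 2.07 Å in eight of ten of the card's reactions, 1.98 Å by the card's estimate and 1.97 Å in the calculation. Judged by how far the bond changes have come, the transition state is central.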